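`COC(=O)c1ccc[c:9]([O:4]/[C:7](C)=[N:1]/C)c1>>COC(=O)c1ccc[c:9]([N:1](C)[C:7](C)=[O:4])c1`

`COc1ccc[c:9]([O:4]/[C:7](C)=[N:1]/C)c1>>COc1ccc[c:9]([N:1](C)[C:7](C)=[O:4])c1`

Each of the two reactions drawn here, read from left to right, is a Chapman rearrangement.

The methoxycarbonyl member and the methoxy member differ at a single place, one ring substituent: a methoxycarbonyl group in the methoxycarbonyl member, a methoxy group in the methoxy member. The rest of the two reactants is the same. Each reactant is an aryl imidate: the benzene ring is bonded through its carbon C9 to O4, O4 is bonded to C7, and C7 carries a methyl group and a double bond to N1, which bears a methyl group of its own. In both reactions C9-N1 forms and C9-O4 breaks. C7-N1 drops to a single bond, and O4-C7 rises to a double bond. The varied group stands on the ring carbon meta to C9, with one unsubstituted ring carbon between that position and C9. It therefore sits neither on an atom that changes its bonds nor next to one, but further off, and none of its own bonds is among those that change. Each product is a tertiary amide: N1 carries the ring, its methyl group and C7, and C7 bears O4 and a methyl group. The varied group stands meta to N1 on the ring of each product.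

Each structure is the one optimised in the gas phase, with the solvent model added by a single-point calculation; either member's barrier starts from the reactant at its lowest located minimum; which barrier is the lower is said only for gaps over 1.0 kcal/mol; the barriers are given in electronic energy, all of them at B3LYP-D3(BJ)/def2-SVP.

In the gas phase, the methoxycarbonyl member has a barrier of 40.0 kcal/mol and the methoxy member one of 41.4 kcal/mol; the gap is 1.4 kcal/mol, and the lower barrier is the methoxycarbonyl member's.

For the methoxycarbonyl member the barrier in a conductor-like polarizable continuum model of toluene is 38.5 kcal/mol, for the methoxy member it is 39.3 kcal/mol: 0.8 kcal/mol apart, and so too close to call.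

Between the gas phase and the conductor-like model of toluene the two barriers move by -1.5 kcal/mol (the methoxycarbonyl member) and -2.1 kcal/mol (the methoxy member); the methoxy member's barrier less the methoxycarbonyl member's makes a gap of +1.4 kcal/mol before the change and of +0.8 kcal/mol after, a move of 0.6 kcal/mol.

Across 178 counted pairs of 132 reactions in this class, by size, the median move is 1.1 kcal/mol for a barrier and 0.4 kcal/mol for a gap, and eight gaps of ten move by 0.8 kcal/mol or less; among the 99 pairs with a called gap in the gas phase the order is the same in the conductor-like model of toluene for 85, the other way round for none and too close to call for 14; this pair is one of those counted.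

Turning to a further pair of the class, the estimate of the gap in the conductor-like model of toluene is the gap in the gas phase, to within 0.8 kcal/mol in eight cases of ten; a single barrier is another matter: its median move, 1.1 kcal/mol, is at least twice the gap's, 0.4 kcal/mol; none of these numbers says how accurate the continuum model is.

For this pair the gap's move is 0.6 kcal/mol: within the 0.8 kcal/mol that covers eight cases of ten; and the order that is called in the gas phase cannot be called in the conductor-like model of toluene.

How often such an estimate holds was counted on some computed cases of the class; for further cases it may hold less often.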